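3-methoxyphenyl member: `COc1cccc(/[C:6]([CH3:4])=[CH:7]/[CH:5]=[O:3])c1>>COc1cccc([C:6](=[CH2:4])/[CH:7]=[CH:5]\[OH:3])c1`

Isobutyl member: `CC(C)C/[C:6]([CH3:4])=[CH:7]/[CH:5]=[O:3]>>CC(C)C[C:6](=[CH2:4])/[CH:7]=[CH:5]\[OH:3]`

The pair shown is made of two reactions of a single class: from left to right as drawn, a [1,5] sigmatropic shift of hydrogen from a methyl group, cis to the carbonyl group, to the oxygen of an enone or enal, giving a dienol each time.

Both members have one labelled chain in common, running O3, C5, C7, C6, C4, and the atom that changes its partner is H4. On the left-hand side of each stands the enal: C5 is the aldehyde carbon, double-bonded to O3, C7 is double-bonded to C6, and C4 is the methyl carbon on C6, bonded to H4. On the right-hand side stands the dienol: O3 now carries the former H4 as a hydroxyl group, and C4 is a methylene end. H4-O3 is a new bond there, and H4-C4 is gone. C4-C6 and C7-C5 are double on the right-hand side, C6-C7 and C5-O3 single. The group that is changed stands on C6. In the 3-methoxyphenyl member it is a benzene ring, bonded to C6 through a ring carbon, with the methoxy group on the ring meta to that carbon. In the isobutyl member it is an open chain, bonded to C6 through its methylene carbon. On both sides of both reactions the group is attached directly to C6, an atom of C4-C6 and C6-C7, and it is next to C4 and C7.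

Both reaction energies are defined alike: the difference between the reactant and the product, each at its lowest located minimum, with the left-hand side subtracted; which member has the lower, that is the more negative, reaction energy is said only for differences above 1.0 kcal/mol; the same structures, those optimised in the gas phase, are used in both media; the level B3LYP-D3(BJ)/def2-SVP and electronic energy are common to the four reaction energies.

The 3-methoxyphenyl member's reaction energy in the gas phase amounts to 8.3 kcal/mol, the isobutyl member's to 12.0 kcal/mol: a difference of 3.7 kcal/mol, and the 3-methoxyphenyl member lies lower.

The reaction energies in a conductor-like polarizable continuum model of acetonitrile are 9.5 kcal/mol (the 3-methoxyphenyl member) and 12.9 kcal/mol (the isobutyl member): the 3-methoxyphenyl member is lower in reaction energy by 3.4 kcal/mol.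

The isobutyl member's reaction energy less the 3-methoxyphenyl member's equals the energy of an exchange on paper, in which the isobutyl member's reaction runs forwards and the 3-methoxyphenyl member's backwards.

On going from the gas phase to the conductor-like model of acetonitrile the reaction energy of the 3-methoxyphenyl member shifts by +1.2 kcal/mol, the one of the isobutyl member by +0.9 kcal/mol; that takes the difference from +3.7 kcal/mol to +3.4 kcal/mol: a change of 0.3 kcal/mol.

In this class, where 75 pairs of 67 reactions are counted, the median shift of a reaction energy is 0.8 kcal/mol in size, the median change of a difference 0.2 kcal/mol; eight in ten differences change by 0.5 kcal/mol or less; of 44 pairs with a lower member in the gas phase, that member is still the lower in the conductor-like model of acetonitrile in 42, the other one in none, and the call is too close in 2; this pair is part of that count.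

If a further pair from the class is to be judged, no correction is applied: the difference in the gas phase is taken over in the conductor-like model of acetonitrile, and eight times out of ten that misses by 0.5 kcal/mol or less; the ranking is kept in 42 of 44 ranked pairs; one reaction energy alone shifts by 0.8 kcal/mol in the median, at least double the 0.2 kcal/mol of a difference; whether the continuum model is right in itself, these counts do not say.

In this pair the difference changes by 0.3 kcal/mol, within the rule's 0.5 kcal/mol; the ranking is the same both times: the 3-methoxyphenyl member lies lower in the gas phase and in the conductor-like model of acetonitrile.

How often such an estimate holds was counted on some computed cases of the class; for further cases it may hold less often.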